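`CC(=O)[N-:7][N+:9](C)=[CH2:5].CC(=O)O[CH:1]=[CH2:6]`

Bonds to make: C5-C6 and N7-C1, with no bond broken outright, in `CC(=O)[N-:7][N+:9](C)=[CH2:5].CC(=O)O[CH:1]=[CH2:6]>>CC(=O)O[C@@H:1]1[N:7](C(C)=O)[N:9](C)[CH2:5][CH2:6]1`.

As drawn, from left to right, this step is a 1,3-dipolar cycloaddition of an azomethine imine to an alkene.

On the left, the first molecule is `[CH2:5]=[N+:9](C)[N-:7]C(C)=O`. N7 carries a formal negative charge and an acetyl group. N9 carries a formal positive charge and a methyl group, and it is double-bonded to the methylene carbon C5. The three atoms of the dipole run N7, N9, C5. The second molecule is vinyl acetate, `[CH2:6]=[CH:1]OC(C)=O`: C1 carries one hydrogen and the acetoxy oxygen, and C6 is the terminal methylene carbon of the double bond to C1.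

On the right stands one molecule, `CC(=O)O[C@H:1]1[CH2:6][CH2:5][N:9](C)[N:7]1C(C)=O`, with no formal charges and a five-membered ring, read round as C1, N7, N9, C5, C6. The new C5-C6 bond joins two methylene carbons. The new N7-C1 bond joins the acetylated nitrogen to the carbon bearing the acetoxy group. C5-N9 drops to a single bond, and C6-C1 drops to a single bond. C1 is the one stereocentre of the product, drawn as a single configuration.

The two levels differ in how the energy is computed, not in the structures: the geometries are those of B3LYP-D3(BJ)/def2-SVP; all energies are electronic energies in the gas phase; each reaction energy is taken between the separate, relaxed molecules of the two sides. This step's reaction energy is -42.3 kcal/mol at B3LYP/def2-SVP and -50.4 kcal/mol at B3LYP-D3(BJ)/def2-SVP; the shift is -8.1 kcal/mol. In this class, with 238 steps counted, the median shift is -8.8 kcal/mol and eight of ten fall between -10.7 kcal/mol and -7.3 kcal/mol; this step, one of those counted, lies inside that span. Given a further step of the class, the reaction energy at B3LYP-D3(BJ)/def2-SVP is estimated as the one at B3LYP/def2-SVP less 8.8 kcal/mol, with a margin of 1.9 kcal/mol (how far that span reaches from its median); such a margin covers the move from one level to the other and says nothing of the error left at the second. For this step the rule yields -42.3 kcal/mol less 8.8 kcal/mol, that is -51.1 kcal/mol, against -50.4 kcal/mol at B3LYP-D3(BJ)/def2-SVP; the two values lie 0.7 kcal/mol apart, inside the margin.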